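Trust nothing yet, and begin at the reactant end of the path, where only the drawn structures can be read. One partner is `CC(C)C(C)(C)[C:5]#[CH:8]`. Its triple bond joins C5 to C8; C8 carries one hydrogen, and C5 carries a carbon that bears two methyl groups and an isopropyl group. The other partner is `C[S:6][OH:4]`. S6 carries a methyl group and O4, and O4 carries H4. The drawing puts the two sides next to each other: `CC(C)C(C)(C)[C:5]#[CH:8].C[S:6][OH:4]>>CC(C)C(C)(C)[C:5](=[CH2:8])[S@@:6](C)=[O:4]`. As drawn, from left to right, this step is a syn addition of a sulfenic acid to an alkyne over five centres, giving the vinyl sulfoxide.

Now count what the drawing demands. C8-H4 is a new bond, C5-S6 is a new bond, and O4-H4 breaks: two bonds form and one breaks. On the right, C8 carries the former H4 and C5 carries S6, and O4 stands on S6 by a double bond. C8-C5 is drawn triple on the left and double on the right. A drawing says nothing about heights or sequence, so each of those has to be tested against the calculation.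

Two conventions come next. The level is B3LYP-D3(BJ)/def2-SVP in the gas phase and the energies are given in electronic energy, unless something else is named; a barrier is counted from the complex of the two partners. Also, by bond order is meant the Wiberg bond order in the IAO basis.

Take the four atoms that the new bonds need: how far does H4 stand from C8, and S6 from C5, at the opening of the stretch in which the bonds change? In the calculation, 1% into the stretch of the path in which the bonds change, the electronic energy at B3LYP-D3(BJ)/def2-SVP in the gas phase stands at 7.8 kcal/mol above the complex of the two partners; C8-H4 is 1.88 Å long (bond order 0.07), C5-S6 is 2.89 Å long (0.06), O4-H4 is 0.99 Å long (0.79).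

Next, the summit itself. Where along the stretch does the transition state lie? The transition state comes at 52% of the stretch of the path in which the bonds change. How high is that saddle point? Its height comes out as a 17.4 kcal/mol barrier at B3LYP-D3(BJ)/def2-SVP in the gas phase, in electronic energy, above the complex of the two partners, with a 20.3 kcal/mol barrier at ωB97M-V/def2-TZVP//B3LYP-D3(BJ)/def2-SVP in the gas phase, in electronic energy, above the complex of the two partners standing right beside it. And how far have the bonds come there? Judged by how far the bond changes have come at the transition state, 41% on average (under 40% early, over 60% late), the transition state is central; the per cent of the stretch says where it lies on the way, which is another measure.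

The label H4 stands in both O4-H4 and C8-H4. Is the hand-over a real unison, or does one of those two bonds move ahead? Along the path O4-H4 and C8-H4 change together. And at the transition state itself, which of O4-H4 and C8-H4 stands further on? O4-H4 and C8-H4 are about equally far along at the transition state. By what point on the stretch has each of those two bonds reached the middle of its change? O4-H4 has made half of its change by 54% of the stretch of the path in which the bonds change, and C8-H4 has made half of its change by 54% of that stretch. Along the path the bonds change in one stage.

One check remains, on H4. Which of O4 and C8 holds it at a point past the transition state? On the computed path, 75% into the stretch of the path in which the bonds change, the electronic energy at B3LYP-D3(BJ)/def2-SVP in the gas phase stands at 3.9 kcal/mol above the complex of the two partners; C8-H4 is 1.12 Å long (bond order 0.82), C5-S6 is 2.26 Å long (0.63), O4-H4 is 1.71 Å long (0.11). From the point at 75% of that stretch the energy has 17.9 kcal/mol yet to fall to the minimum at the product end of the path. The calculation gives a -14.0 kcal/mol reaction energy at B3LYP-D3(BJ)/def2-SVP in the gas phase, in electronic energy, between the minima at the two ends of the path. A basis as small as def2-SVP describes oxidised sulfur poorly. B3LYP-D3(BJ)/def2-SVP puts this step's reaction energy too high: on the same geometries ωB97M-V/def2-TZVP gives -21.0 kcal/mol.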